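The question is which bonds change in `C1COC([C@H:3]([CH:7]=[CH2:2])[O:6][C:8]#[N:1])O1>>C1COC(/[CH:3]=[CH:7]\[CH2:2][N:1]=[C:8]=[O:6])O1` and what barrier this step has. In the reactant, C3 is a stereocentre with four different neighbours: one hydrogen, O6, the vinyl carbon C7 and an acetal carbon. That acetal carbon belongs to a five-membered ring of three carbons and two oxygens, and it carries one hydrogen of its own. C7 bears one hydrogen and is doubly bonded to C2, a terminal methylene carbon with two hydrogens. O6 links C3 to C8, and C8 is triply bonded to N1: O6 carries a cyano group. The step drawn here, read from left to right, is a [3,3]-sigmatropic rearrangement of an allylic cyanate or thiocyanate to an isocyanate or isothiocyanate. Reactant and product are isomers, and neither carries a formal charge. N1-C2 forms, joining the cyano nitrogen to the methylene end of the vinyl group, and O6-C3 breaks. C8-O6 rises to a double bond and N1-C8 drops to a double bond. C3-C7 rises to a double bond and C7-C2 drops to a single bond. At the saddle point these atoms, N1, C8, O6, C3, C7 and C2, form a ring of six atoms. In the product `[O:6]=[C:8]=[N:1][CH2:2]/[CH:7]=[CH:3]\C1OCCO1`, C3 bears the acetal ring, one hydrogen and the double bond to C7, with the ring and C2 drawn cis across that bond. C2 is now a methylene carbon between C7 and N1, and O6 is a terminal oxygen on C8 of the isocyanate group. The bonds of the acetal ring stand unchanged on both sides. Electronic energies in the gas phase, barriers from the reactant at its lowest located minimum; both levels on geometries from B3LYP-D3(BJ)/def2-SVP. At M06-2X/def2-TZVP this step's barrier is 22.4 kcal/mol, at ωB97M-V/def2-TZVP 19.7 kcal/mol: a move by -2.7 kcal/mol. The 165 steps of its class computed alike show -2.2 kcal/mol in the median for that change, eight of ten between -2.8 kcal/mol and -1.1 kcal/mol: this step lies inside that span. Add the class's median to a barrier at M06-2X/def2-TZVP: in eight of ten or more of these steps the sum lay within 1.1 kcal/mol of the barrier at ωB97M-V/def2-TZVP; on a next step of the class allow for as much. For this step the sum is 20.2 kcal/mol and the barrier at ωB97M-V/def2-TZVP 19.7 kcal/mol: 0.5 kcal/mol apart, within the allowance; taken as it is, the barrier at M06-2X/def2-TZVP misses that at ωB97M-V/def2-TZVP by 2.7 kcal/mol; this step is itself among the 165 steps counted.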